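`FC(F)[CH2:7][OH:3].C1C[C:9](=[O:8])CCO1`

Start with the alcohol: C7 carries the hydroxyl group O3-H3, the hydrogen H7 and a difluoromethyl group. The other molecule is a ketone, a six-membered ring with the carbonyl carbon C9 and an ether oxygen in the ring, two carbons away from C9 on either side. The reaction as drawn is `FC(F)[CH2:7][OH:3].C1C[C:9](=[O:8])CCO1>>FC(F)[CH:7]=[O:3].C1C[CH:9]([OH:8])CCO1`.

As drawn, from left to right, this step is an uncatalysed transfer of two hydrogens from an alcohol to a carbonyl group.

Reading the drawing bond by bond, H7-C7 and O3-H3 break, and H7-C9 and H3-O8 form. C7-O3 rises to a double bond and C9-O8 drops to a single bond. The alcohol ends up as an aldehyde and the ketone as a secondary alcohol.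

From the structures alone, one would expect this exchange to cost energy. The forecaster reasoned that two alkyl groups should stabilise a carbonyl carbon better than one. It also reasoned that the difluoromethyl group would further destabilise the new carbonyl at C7, and it expected a clearly endothermic step. For the barrier, the forecaster reasoned that C7 would have to build up positive character with H3 only partly delivered. It argued that the difluoromethyl group would make C7 a poor hydride donor and would push the barrier up further.

Unless something else is named, an energy here is an electronic energy at ωB97M-V/def2-TZVP on geometries from B3LYP-D3(BJ)/def2-SVP in the gas phase and a barrier is counted from the separated molecules.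

How high is the climb? The calculation finds a barrier of 33.2 kcal/mol in electronic energy above the separated molecules at ωB97M-V/def2-TZVP//B3LYP-D3(BJ)/def2-SVP in the gas phase. The blind forecast of 43.0 kcal/mol for the barrier in electronic energy above the separated molecules at ωB97M-V/def2-TZVP//B3LYP-D3(BJ)/def2-SVP in the gas phase proved 9.8 kcal/mol too high.

Now the corrections, one kind of energy at a time. Vibrations at their lowest level bring in a barrier of 30.3 kcal/mol in electronic energy with zero-point energy above the separated molecules at ωB97M-V/def2-TZVP//B3LYP-D3(BJ)/def2-SVP in the gas phase.

The enthalpy of activation is the heat content of the saddle point minus that of the starting molecules, with vibrations and thermal motion counted in. On that footing the step shows a barrier of 29.6 kcal/mol in enthalpy above the separated molecules at ωB97M-V/def2-TZVP//B3LYP-D3(BJ)/def2-SVP in the gas phase.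

Free energy is the quantity a synthetic chemist tends to ask for, and here it comes to a barrier of 43.0 kcal/mol in free energy (harmonic, 1 atm) above the separated molecules at ωB97M-V/def2-TZVP//B3LYP-D3(BJ)/def2-SVP in the gas phase. The Grimme treatment of the low modes gives a barrier of 43.8 kcal/mol in free energy (low modes after Grimme, 1 atm) above the separated molecules at ωB97M-V/def2-TZVP//B3LYP-D3(BJ)/def2-SVP in the gas phase. A change of standard state leaves a barrier of 41.1 kcal/mol in free energy (harmonic, 1 M) above the separated molecules at ωB97M-V/def2-TZVP//B3LYP-D3(BJ)/def2-SVP in the gas phase. With the low modes treated after Grimme, the same change gives a barrier of 41.9 kcal/mol in free energy (low modes after Grimme, 1 M) above the separated molecules at ωB97M-V/def2-TZVP//B3LYP-D3(BJ)/def2-SVP in the gas phase.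

That leaves the question of where the step leads. The path ends with a reaction energy of 16.7 kcal/mol in electronic energy between the minima at the two ends of the path at ωB97M-V/def2-TZVP//B3LYP-D3(BJ)/def2-SVP in the gas phase. The geometry method gives a reaction energy of 16.7 kcal/mol in electronic energy between the minima at the two ends of the path at B3LYP-D3(BJ)/def2-SVP in the gas phase. The relaxed molecules show a reaction energy of 10.7 kcal/mol in electronic energy between the separate, relaxed molecules of the two sides at ωB97M-V/def2-TZVP//B3LYP-D3(BJ)/def2-SVP in the gas phase. The blind forecast of 7.0 kcal/mol for the reaction energy in electronic energy between the separate, relaxed molecules of the two sides at ωB97M-V/def2-TZVP//B3LYP-D3(BJ)/def2-SVP in the gas phase proved 3.7 kcal/mol too low.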